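Before any number is trusted, what do the drawn structures say? In `C[CH:1]=[N+:3]=[N-:9]` the carbon C1 bears a methyl group and one hydrogen and is joined to N3, which is joined to the terminal N9; N3 is drawn with the positive formal charge and N9 with the negative one. In `CC[C:4](C)=[CH2:2]` the carbon C2 is an unsubstituted methylene end, while C4 bears a methyl group and an ethyl group. The product `CC[C@@:4]1(C)[N:9]=[N:3][C@H:1](C)[CH2:2]1` is a five-membered ring. To reach it, C1-C2 forms and N9-C4 forms, C1-N3 drops to a single bond and C2-C4 drops to a single bond. The methyl-bearing C1 therefore ends up next to the ring methylene C2, and N9 ends up on the carbon C4 that has no hydrogen. At the saddle point the reacting atoms form a ring of five atoms.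

How high is the barrier to this ring closure, and how much does the answer depend on the level that is asked? A convention has to be fixed beforehand: what follows is electronic energy at B3LYP-D3(BJ)/def2-SVP in the gas phase wherever nothing else is named, with each barrier counted from the separated molecules. The saddle point and the minima on both sides were optimised at that level, and every other level is a single point on those geometries.

At the geometry's own level the calculation finds a 12.0 kcal/mol barrier in electronic energy above the separated molecules at B3LYP-D3(BJ)/def2-SVP in the gas phase. The product side is reached with a reaction energy of -36.8 kcal/mol in electronic energy between the separate, relaxed molecules of the two sides at B3LYP-D3(BJ)/def2-SVP in the gas phase.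

What does the next level on the same geometries give for the barrier? The answer is a 19.2 kcal/mol barrier in electronic energy above the separated molecules at B3LYP/def2-SVP//B3LYP-D3(BJ)/def2-SVP in the gas phase. As for the shift, in electronic energy in the gas phase, the change from B3LYP-D3(BJ)/def2-SVP to B3LYP/def2-SVP//B3LYP-D3(BJ)/def2-SVP raises the barrier, counted from the separated molecules, by 7.2 kcal/mol. The accompanying result for the whole step is a reaction energy of -29.3 kcal/mol in electronic energy between the separate, relaxed molecules of the two sides at B3LYP/def2-SVP//B3LYP-D3(BJ)/def2-SVP in the gas phase.

What comes with the other basis set? On the same geometries the result is a 14.4 kcal/mol barrier in electronic energy above the separated molecules at B3LYP-D3(BJ)/def2-TZVP//B3LYP-D3(BJ)/def2-SVP in the gas phase, beside a reaction energy of -32.6 kcal/mol in electronic energy between the separate, relaxed molecules of the two sides at B3LYP-D3(BJ)/def2-TZVP//B3LYP-D3(BJ)/def2-SVP in the gas phase. In electronic energy in the gas phase, the change from B3LYP-D3(BJ)/def2-SVP to B3LYP-D3(BJ)/def2-TZVP//B3LYP-D3(BJ)/def2-SVP raises the barrier, counted from the separated molecules, by 2.4 kcal/mol.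

One level remains to be asked. It returns a 17.3 kcal/mol barrier in electronic energy above the separated molecules at M06-2X/def2-TZVP//B3LYP-D3(BJ)/def2-SVP in the gas phase, along with a reaction energy of -39.1 kcal/mol in electronic energy between the separate, relaxed molecules of the two sides at M06-2X/def2-TZVP//B3LYP-D3(BJ)/def2-SVP in the gas phase. In electronic energy in the gas phase, the change from B3LYP-D3(BJ)/def2-SVP to M06-2X/def2-TZVP//B3LYP-D3(BJ)/def2-SVP raises the barrier, counted from the separated molecules, by 5.3 kcal/mol.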